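I start with what the forecaster could see, and what not. It saw the two drawn molecules, the product, the list of bonds that change, and the questions asked. It saw no energy, no length, no bond order from any calculation. I take the same starting point.

Partner A is `C[C:4](=O)[OH:8]`, which bears C4 and O8, and partner B is `C=[C:3]=[CH:9]C`, which bears C3 and C9. The whole step is `C[C:4](=O)[OH:8].C=[C:3]=[CH:9]C>>C=[C:3]([C:4](C)=O)[C@@H:9](C)[OH:8]`. I read the drawing. C4 is the carbonyl carbon, and it carries a methyl group and the hydroxyl oxygen O8. C3 is the middle carbon of the allene, and C9 is the end that carries a methyl group. C4-C3 forms. O8-C9 forms. C4-O8 breaks. The hydrogen on O8 stays on O8 throughout. The reacting atoms are C4, O8, C9 and C3, so the ring at the saddle point has four atoms.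

Now the forecaster's line of thought. The forecaster reasoned that a closed array of four atoms is an electronically disfavoured way to add across a double bond. It expected a high climb in the absence of any catalyst. The forecaster thought the methyl group on C9 would stabilise positive charge growing there, and that this would ease the climb somewhat. The forecaster judged the hydroxyl group a poor leaving group from an acyl carbon, so the cleavage of the old carbon-oxygen bond should trail the making of the carbon-carbon bond. It expected the new bond from oxygen to C9 to be still long at the saddle point. It also expected the old bond from C4 to oxygen to be stretched beyond a single bond by then. The forecaster argued that the exchange of bonds should release some energy, and that the saddle point would therefore sit midway along the path.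

I go to the geometry. I take the old carbon-oxygen bond as my opening question. The optimised structures show a C4-O8 distance of 1.35 Å at the reactant end of the path and a C4-O8 distance of 1.59 Å at the transition state. On this stretch, the forecast of 1.90 Å for C4-O8 is 0.31 Å longer than the calculated value.

Next the new bond from oxygen. At the saddle point I find an O8-C9 distance of 2.09 Å, against an O8-C9 distance of 1.43 Å at the product end of the path. The blind forecast of 2.05 Å for O8-C9 at the transition state is 0.04 Å shorter than the calculated value and counts as a hit.

The carbon-carbon contact completes the ring. It comes out as a C4-C3 distance of 1.68 Å, and the vibration that carries the system across has a single imaginary frequency of 500i cm-1.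

How far has each bond come? I need a convention for that: by bond order is meant the Wiberg bond order in the IAO basis, by charge the IAO charge, at B3LYP-D3(BJ)/def2-SVP. With it in hand, C4-C3 stands at 68% of its change in bond order at the transition state, and O8-C9 stands at 29% of its change in bond order. For the breaking bond, C4-O8 stands at 39% of its change in bond order. Over the set, the three forming and breaking bonds have made 45% of their change in bond order on average. Where does that put the saddle point on the path? The blind forecast that the transition state would be central holds: the transition state is central.

Which way does charge move between the two molecules? In the calculation, partner B has given up 0.32 e of charge at the transition state.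

Now the energies. One convention, said once: unless something else is named, an energy here is an electronic energy at ωB97M-V/def2-TZVP on geometries from B3LYP-D3(BJ)/def2-SVP in the gas phase, and a barrier is counted from the complex of the two partners. I look at the ends of the path, and the computed structures give a reaction energy in electronic energy between the minima at the two ends of the path at ωB97M-V/def2-TZVP//B3LYP-D3(BJ)/def2-SVP in the gas phase that comes to -9.5 kcal/mol.

What remains is the climb itself. I check the other functionals before I commit. One of them yields a barrier in electronic energy above the complex of the two partners at B3LYP-D3(BJ)/def2-SVP in the gas phase that comes to 59.6 kcal/mol. Another yields a barrier in electronic energy above the complex of the two partners at M06-2X/def2-TZVP//B3LYP-D3(BJ)/def2-SVP in the gas phase that comes to 65.7 kcal/mol. The value I keep is a barrier in electronic energy above the complex of the two partners at ωB97M-V/def2-TZVP//B3LYP-D3(BJ)/def2-SVP in the gas phase that comes to 62.7 kcal/mol. As for the height, the blind forecast of 45.0 kcal/mol for the barrier in electronic energy above the complex of the two partners at ωB97M-V/def2-TZVP//B3LYP-D3(BJ)/def2-SVP in the gas phase lies 17.7 kcal/mol under the calculated value.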